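How high is the barrier of this step, and what can I carry from it to the next step of its kind?

Start with the bonds that have to be made and broken in `C[S@:6](=[O:1])[CH2:2][CH2:5]c1ccc(OC(F)(F)F)cc1>>C[S:6][OH:1].FC(F)(F)Oc1ccc([CH:5]=[CH2:2])cc1`: H5-O1 forms, H5-C5 breaks and C2-S6 breaks. The step drawn here, read from left to right, is a sulfoxide syn elimination.

The left side holds a single molecule, so the whole change takes place inside it. Its sulfur, S6, carries three groups as drawn: a methyl group, the oxygen O1 and the methylene carbon C2. S6 is also a stereocentre, and the drawing gives it one definite configuration. C2 is joined to a second methylene carbon, C5, so a two-carbon chain links the sulfur to a benzene ring. C5 carries that ring and two hydrogens, and H5 is one of those two. The ring bears a trifluoromethoxy group at the position opposite C5. O1 and C5 are not bonded to each other: S6 and C2 lie between them. All the structures are drawn neutral, with no formal charge on any atom.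

The right side holds two molecules. In `[CH2:2]=[CH:5]c1ccc(OC(F)(F)F)cc1`, a styrene, C5-C2 rises to a double bond, and C5 now bears one hydrogen and the ring, while C2 bears two hydrogens. In `C[S:6][OH:1]`, a sulfenic acid, S6-O1 drops to a single bond, S6 now bears the methyl group and O1, and O1 bears the former H5.

Gas phase, electronic energies, barriers from the reactant at its lowest located minimum; the geometries come from B3LYP-D3(BJ)/def2-SVP. The barrier of this step: 23.7 kcal/mol at B3LYP-D3(BJ)/def2-SVP; 29.9 kcal/mol at B3LYP-D3(BJ)/def2-TZVP; the move, +6.2 kcal/mol. Among the 48 steps of its class computed alike the median move is +6.5 kcal/mol; between +5.8 kcal/mol and +7.3 kcal/mol lie eight of ten: this step lies inside that span. What to allow for on a next step of this class computed alike: 0.8 kcal/mol around the barrier at B3LYP-D3(BJ)/def2-SVP with the class's median added, as in eight of ten or more of these steps. On this step itself 23.7 kcal/mol with the median added gives 30.2 kcal/mol, 0.3 kcal/mol from the 29.9 kcal/mol at B3LYP-D3(BJ)/def2-TZVP: within that allowance; taken as it is, the barrier at B3LYP-D3(BJ)/def2-SVP misses that at B3LYP-D3(BJ)/def2-TZVP by 6.2 kcal/mol; this step is one of the 48 steps counted.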